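Look at the reaction as drawn, `C[C:1](C)=[S+:9][O-:8].c1coc([C:5]#[CH:3])n1>>C[C:1]1(C)[S:9][O:8][CH:3]=[C:5]1c1ncco1`, and begin with what sits on each reacting atom. What does C1 carry? It carries two methyl groups and a double bond to S9. S9 in turn carries O8, and the drawing puts a formal plus charge on S9 and a formal minus charge on O8. So this molecule offers a chain of three atoms, C1, S9 and O8, with a carbon at one end and an oxygen at the other.

Now the other partner. C5 and C3 are joined by a triple bond. C3 is the terminal carbon and carries one hydrogen. C5 carries the oxazole ring, attached through the ring carbon that stands between the ring oxygen and the ring nitrogen. That ring is five-membered, and you find it drawn the same way in the product, as a substituent on C5.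

So what has to happen? Trace the two ends of the chain. Which end of the triple bond goes to which end of the chain? The product answers that as drawn: C1, with its two methyl groups, is bonded to C5, the carbon bearing the oxazole ring, and O8 is bonded to C3, the carbon bearing the hydrogen. Now walk round the new ring: C1, S9, O8, C3, C5 and back to C1. That makes five atoms, so the product holds a second five-membered ring, with sulfur and oxygen bonded to each other inside it. C1 now has four single bonds, to its two methyl groups, to S9 and to C5. C3 keeps its hydrogen and is double-bonded to C5. The formal charges of the chain are gone from the drawing.

How high is the barrier to this ring closure? Energies are electronic, at B3LYP-D3(BJ)/def2-SVP; the barrier is counted from the complex of the two partners; each number in a solvent rests on single points at the gas-phase geometries and is set against the gas phase; 0.5 kcal/mol or less counts as about the same. For this ring closure the calculation gives a barrier of 19.7 kcal/mol in the gas phase. In acetonitrile the conductor-like model raises the barrier by 1.3 kcal/mol and SMD raises it by 0.8 kcal/mol. In toluene the conductor-like model raises the barrier by 0.7 kcal/mol and SMD raises it by 0.4 kcal/mol: the second counts as about the same as in the gas phase. Of the two solvents in the conductor-like model, acetonitrile gives the higher barrier, by 0.6 kcal/mol. By charge is meant the IAO charge. The labelled atoms are C1, S9 and O8 of the chain and C3 and C5 of the triple bond; at them C1-C5 and O8-C3 form, C1-S9 drops to a single bond and C5-C3 drops to a double bond. Signs aside, the labelled atoms bear 0.42 e less charge at the transition state than at the reactant end of the path. Of every 100 steps computed alike whose labelled atoms bear over 0.10 e less charge, signs aside, at the transition state, acetonitrile in the conductor-like model lowers the barrier in 31, leaves it about the same in 36 and raises it in 33: this step is one of the 33 with the higher barrier; in SMD acetonitrile raises this step's barrier. Oxidised sulfur needs a larger basis than def2-SVP. B3LYP-D3(BJ)/def2-SVP puts this step's gas-phase barrier too low: on the same geometries ωB97M-V/def2-TZVP gives 27.3 kcal/mol.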